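What can be read off the drawing before any number is asked for? The open chain is `C/[C:5](O)=[C:2](/N)[N:7]=[CH2:4]`. C5 carries a methyl group and a hydroxyl group and is doubly bonded to C2. C2 carries an amino group and is singly bonded to N7. N7 is doubly bonded to C4, a terminal methylene carbon. The four atoms C5, C2, N7 and C4 make a chain of two double bonds with a single bond between them. The product is `C[C:5]1(O)[CH2:4][N:7]=[C:2]1N`, a ring of four atoms. To get there, C5-C4 forms. C2-C5 drops to a single bond, C2-N7 rises to a double bond, and C4-N7 drops to a single bond. C5 ends with four single bonds, still holding its methyl and hydroxyl groups.

What would somebody say who had only these drawings? The forecaster reasoned that the groups on C5 and C2 push electron density toward C5, while it reasoned that N7 pulls density away from C4. It thought that this pairing would give the closing bond some relief. Against that, the forecaster argued that the small ring would give up the conjugation of the chain. The closure was therefore expected to cost energy, and the transition state was expected to look like the product. The forecaster held that the chain ends would have to twist before they overlap, so a high barrier was expected. The twisting and the closing were expected to go on jointly, in a single stage.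

Three things have to be known, then: how high, where, and in how many stages. Two conventions must stand ahead of any number. On bonding, charges are IAO charges and bond orders are Wiberg bond orders in the IAO basis. On energy, energies are given in electronic energy at B3LYP-D3(BJ)/def2-SVP in the gas phase, unless something else is named, and a barrier is counted from the minimum at the reactant end of the path.

How do the two chain ends stand at a point on the climb? The calculation gives a clear reading there: at 24% of the stretch of the path in which the bonds change the electronic energy at B3LYP-D3(BJ)/def2-SVP in the gas phase is 25.4 kcal/mol above the minimum at the reactant end of the path, with C5-C4 at 2.43 Å (bond order 0.24).

The next thing to look at is the same pair of atoms near the top of the path. Where is that top? In the calculation, the transition state comes at 47% of the stretch of the path in which the bonds change. Just beyond it, at 51% of the stretch of the path in which the bonds change the electronic energy at B3LYP-D3(BJ)/def2-SVP in the gas phase is 31.7 kcal/mol above the minimum at the reactant end of the path, with C5-C4 at 2.15 Å (bond order 0.55).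

How does the place of the top look when judged by the bonds themselves? On that question, the blind forecast that the transition state would be late does not hold: judged by how far the bond changes have come, the transition state is central.

How high is the top? The calculation gives a barrier of 31.9 kcal/mol in electronic energy above the minimum at the reactant end of the path at B3LYP-D3(BJ)/def2-SVP in the gas phase. A second treatment on the same geometry gives a barrier of 29.9 kcal/mol in electronic energy above the minimum at the reactant end of the path at ωB97M-V/def2-TZVP//B3LYP-D3(BJ)/def2-SVP in the gas phase. Set against the path's own value, the blind forecast of 38.0 kcal/mol for the barrier in electronic energy above the minimum at the reactant end of the path at B3LYP-D3(BJ)/def2-SVP in the gas phase came out 6.1 kcal/mol too high.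

One question is left, the number of stages along the way. On this, the blind forecast that the path would run in one stage holds: the path has a single stage.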